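I start with the bonds in `C[C:8]1=[CH:7][C:2](=O)[C@H:4]1c1cccnc1>>C/[C:8]([CH:7]=[C:2]=O)=[CH:4]\c1cccnc1`. One bond breaks: C2-C4. C2-C7 rises to a double bond. C8-C4 rises to a double bond. C7-C8 drops to a single bond. No new bond joins atoms that were apart.

The reactant holds a four-membered ring. Its atoms are C2, C4, C8 and C7. C4 carries the pyridine ring, C8 carries the methyl group, and C2 carries the oxygen. The product has no such ring. C2 keeps its oxygen and now stands between that oxygen and C7.

As drawn, from left to right, this step is an electrocyclic ring opening of a cyclobutenone to a vinylketene.

I have one saddle point, so what do I call its barrier? How high is it? How far do the numbers move when I change the kind of energy, the level or the medium? I need a fixed convention before I can quote anything. Barriers are counted from the minimum at the reactant end of the path; unless something else is named they are given in electronic energy, in the gas phase, at ωB97M-V/def2-TZVP//B3LYP-D3(BJ)/def2-SVP.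

On that convention, the calculation arrives at a 24.9 kcal/mol barrier in electronic energy above the minimum at the reactant end of the path at ωB97M-V/def2-TZVP//B3LYP-D3(BJ)/def2-SVP in the gas phase. That is my anchor.

I go through the kinds of energy one at a time. Zero-point energy is the vibrational energy that a molecule keeps even in its lowest vibrational state. With that term included, I have a 23.3 kcal/mol barrier in electronic energy with zero-point energy above the minimum at the reactant end of the path at ωB97M-V/def2-TZVP//B3LYP-D3(BJ)/def2-SVP in the gas phase. Enthalpy comes next, with a 23.3 kcal/mol barrier in enthalpy above the minimum at the reactant end of the path at ωB97M-V/def2-TZVP//B3LYP-D3(BJ)/def2-SVP in the gas phase. Then comes free energy, where I write down a 23.4 kcal/mol barrier in free energy (harmonic, 1 atm) above the minimum at the reactant end of the path at ωB97M-V/def2-TZVP//B3LYP-D3(BJ)/def2-SVP in the gas phase. Now I treat the low modes differently, and that yields a 23.3 kcal/mol barrier in free energy (low modes after Grimme, 1 atm) above the minimum at the reactant end of the path at ωB97M-V/def2-TZVP//B3LYP-D3(BJ)/def2-SVP in the gas phase. The standard state is the remaining choice. One entry is a 23.4 kcal/mol barrier in free energy (harmonic, 1 M) above the minimum at the reactant end of the path at ωB97M-V/def2-TZVP//B3LYP-D3(BJ)/def2-SVP in the gas phase. Its partner with the low-mode treatment is a 23.3 kcal/mol barrier in free energy (low modes after Grimme, 1 M) above the minimum at the reactant end of the path at ωB97M-V/def2-TZVP//B3LYP-D3(BJ)/def2-SVP in the gas phase.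

That finishes the kinds of energy. Now I hold the geometries still and ask what each level gives. On the geometries optimised at B3LYP-D3(BJ)/def2-SVP, the saddle point's and those of the minima on both sides, the barrier in electronic energy above the minimum at the reactant end of the path in the gas phase comes to 20.6 kcal/mol at B3LYP-D3(BJ)/def2-SVP, 23.8 kcal/mol at M06-2X/6-311+G(d,p), 24.8 kcal/mol at M06-2X/6-31G(d), 26.4 kcal/mol at ωB97X-D/def2-SVP and 24.9 kcal/mol at ωB97M-V/def2-TZVP.

I want each shift against the level that made the geometries, so I take them one by one. I note that in electronic energy in the gas phase, the change from B3LYP-D3(BJ)/def2-SVP to M06-2X/6-311+G(d,p)//B3LYP-D3(BJ)/def2-SVP raises the barrier, counted from the minimum at the reactant end of the path, by 3.1 kcal/mol. With the other basis set, in electronic energy in the gas phase, the change from B3LYP-D3(BJ)/def2-SVP to M06-2X/6-31G(d)//B3LYP-D3(BJ)/def2-SVP raises the barrier, counted from the minimum at the reactant end of the path, by 4.2 kcal/mol. I turn to the remaining comparison, where in electronic energy in the gas phase, the change from B3LYP-D3(BJ)/def2-SVP to ωB97X-D/def2-SVP//B3LYP-D3(BJ)/def2-SVP raises the barrier, counted from the minimum at the reactant end of the path, by 5.7 kcal/mol.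

Solvent comes last. What does a continuum around the molecule do to the barrier? I have two solvents and two models of each. I begin with the first solvent, where going from the gas phase to a conductor-like polarizable continuum model of acetonitrile at B3LYP-D3(BJ)/def2-SVP, in electronic energy, raises the barrier, counted from the minimum at the reactant end of the path, by 1.6 kcal/mol. With its other model, going from the gas phase to the SMD (solvation model based on density) continuum model of acetonitrile at B3LYP-D3(BJ)/def2-SVP, in electronic energy, raises the barrier, counted from the minimum at the reactant end of the path, by 1.8 kcal/mol. Now I take the second solvent, where going from the gas phase to a conductor-like polarizable continuum model of toluene at B3LYP-D3(BJ)/def2-SVP, in electronic energy, moves the barrier, counted from the minimum at the reactant end of the path, by 0.9 kcal/mol, which counts as about the same. With its other model, going from the gas phase to the SMD (solvation model based on density) continuum model of toluene at B3LYP-D3(BJ)/def2-SVP, in electronic energy, raises the barrier, counted from the minimum at the reactant end of the path, by 1.1 kcal/mol.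

Where does the step lead? The step shows a 1.0 kcal/mol reaction energy in electronic energy between the minima at the two ends of the path at ωB97M-V/def2-TZVP//B3LYP-D3(BJ)/def2-SVP in the gas phase. It also shows a -1.8 kcal/mol reaction energy in electronic energy between the minima at the two ends of the path at B3LYP-D3(BJ)/def2-SVP in the gas phase.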